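`C[Si](C)(C)O/[CH:9]=[CH:2]/[CH2:8][Si:7](F)(F)F>>C[Si](C)(C)O[C@@H:9]([CH:2]=[CH2:8])[Si:7](F)(F)F`

`F[Si:7](F)(F)[CH2:8]/[CH:2]=[CH:9]/c1cccnc1>>F[Si:7](F)(F)[C@@H:9](c1cccnc1)[CH:2]=[CH2:8]`

The two reactions drawn here belong to one class: read from left to right, each is a 1,3-silyl shift of an allylsilane.

The single change between the two structures is the group on C9. The trimethylsiloxy member carries an oxygen there, bonded in turn to a silicon with three methyl groups. The 3-pyridyl member carries a six-membered ring with one nitrogen, attached through a ring carbon separated from that nitrogen by one further ring carbon. The rest of the two reactants is the same. C8 is a methylene carbon bearing Si7, a silicon with three fluorines; C8 is singly bonded to C2, and C2 is doubly bonded to C9. In both reactions Si7-C9 forms and Si7-C8 breaks. In the same step C2-C9 drops to a single bond and C8-C2 rises to a double bond. The changed group stands directly on a reacting atom: C9, which gains the bond to Si7. It stands two bonds from C8, the atom that loses Si7. Its own bond to C9 is drawn unchanged, and the three fluorines stay on Si7. Each product has a terminal vinyl group, made of C8 and C2, attached to C9. C9 is now a stereocentre bearing one hydrogen, Si7, C2 and the changed group.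

No lower barrier is named where the two lie within 1.0 kcal/mol; the numbers compared are electronic energies in the gas phase; both levels use one set of geometries, optimised at B3LYP-D3(BJ)/def2-SVP; the zero of both barriers is the reactant at its lowest located minimum.

The barriers at M06-2X/def2-TZVP are 49.9 kcal/mol for the trimethylsiloxy member and 47.1 kcal/mol for the 3-pyridyl member; the gap is 2.8 kcal/mol, and the lower barrier is the 3-pyridyl member's.

For the trimethylsiloxy member the barrier at ωB97M-V/def2-TZVP is 50.4 kcal/mol, for the 3-pyridyl member it is 48.0 kcal/mol: the 3-pyridyl member has the lower barrier, by 2.4 kcal/mol.

The barriers move by +0.5 kcal/mol for the trimethylsiloxy member and by +0.9 kcal/mol for the 3-pyridyl member between M06-2X/def2-TZVP and ωB97M-V/def2-TZVP; the 3-pyridyl member's barrier less the trimethylsiloxy member's makes a gap of -2.8 kcal/mol before the change and of -2.4 kcal/mol after, a move of 0.4 kcal/mol.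

Over 257 counted pairs, made of 198 reactions of this class, 1.4 kcal/mol is the median size of a barrier's move and 0.2 kcal/mol that of a gap's; eight of ten gaps move by 0.6 kcal/mol or less; among the 161 pairs with a called gap at M06-2X/def2-TZVP the order is the same at ωB97M-V/def2-TZVP for 148, the other way round for none and too close to call for 13; this pair is among those counted.

With a further pair of the class in view, what the gap is at M06-2X/def2-TZVP serves as the estimate at ωB97M-V/def2-TZVP, and eight of ten stay within 0.6 kcal/mol of that; the barriers themselves move at least twice as far: 1.4 kcal/mol in the median against 0.2 kcal/mol; none of these numbers says how accurate either level is.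

With 0.4 kcal/mol, the move of this pair's gap lies within the allowance of 0.6 kcal/mol; the 3-pyridyl member has the lower barrier at M06-2X/def2-TZVP and at ωB97M-V/def2-TZVP alike: the order holds.

How often such an estimate holds was counted on some computed cases of the class; for further cases it may hold less often.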